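In `C[S@:7](=[N:2]C(=O)c1ccco1)[CH:9]1CCC[CH2:6]1>>C[S:7][NH:2]C(=O)c1ccco1.C1C[CH:9]=[CH:6]C1`, the sulfur S7 of the reactant carries three groups: a methyl group, the nitrogen N2 through a bond drawn double, and the ring carbon C9. N2 bears an acyl group, a carbonyl whose carbon is attached to a furan ring at the position next to the ring oxygen. The sulfur is drawn with a defined configuration. The carbocycle is saturated and has five ring atoms. C9 bears one hydrogen, and its ring neighbour C6 bears two, of which one is named H6. Along the drawn bonds, N2, S7, C9, C6 and H6 make an open chain with N2 and H6 at its ends. The step drawn here, read from left to right, is a syn elimination of a sulfilimine over five centres, the nitrogen taking the beta hydrogen, giving an alkene and a sulfenamide. The C6-H6 bond breaks and the N2-H6 bond forms, and in the same step the C9-S7 bond breaks. C6-C9 rises to a double bond, and the ring of `[CH:6]1=[CH:9]CCC1` now has C6 and C9 as its alkene carbons, each bearing one hydrogen. In `C[S:7][NH:2]C(=O)c1ccco1`, N2 now bears the former H6 besides the acyl group, its bond to sulfur is drawn single, and S7 bears two groups, the methyl group and N2. Harmonic frequencies, geometries and energies all come from B3LYP-D3(BJ)/def2-SVP, gas phase; both barriers are heights above the reactant at its lowest located minimum; throughout this class one molecule passes through the saddle point. Zero-point energy is what a molecule's vibrations keep at absolute zero; a barrier takes in its change from starting point to saddle point. On this step a correction of -3.7 kcal/mol links the electronic barrier, 20.8 kcal/mol, to the barrier with zero-point energy, 17.1 kcal/mol. Four in five of 95 counted steps of the class show a correction from -3.9 kcal/mol to -3.5 kcal/mol, median -3.7 kcal/mol; this step's correction lies inside that range. An estimate for a further step of the class: its electronic barrier with 3.7 kcal/mol taken off, give or take 0.2 kcal/mol; at least four counted steps in five bear that out. Here: 17.1 kcal/mol with the median correction, 17.1 kcal/mol by the calculation: 0.0 kcal/mol apart, inside the margin. This step's electronic barrier is better taken from ωB97M-V/def2-TZVP, which on the same geometries gives 32.4 kcal/mol.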